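Only one position changes in this series: the group carried by the methylene carbon next to the triple bond of a terminal alkyne. Four groups are tried there: fluoro, oxazol-2-yl, difluoromethyl and trifluoromethyl. Before any comparison, what exactly is being compared? The alkynes are `C#CCF`, `C#CCc1ncco1`, `C#CCC(F)F` and `C#CCC(F)(F)F`, and each meets the same partner, `CCC/[C:1](C)=[S+:5]/[O-:7]`. In that partner, C1 carries a methyl and a propyl group and is drawn with a double bond to S5. S5 has a formal positive charge, and O7, bonded to S5, has a formal negative charge.

What happens to these atoms? The fluoro member stands for all four: `CCC/[C:1](C)=[S+:5]/[O-:7].FC[C:6]#[CH:4]>>CCC[C@@:1]1(C)[S:5][O:7][CH:4]=[C:6]1CF`. In every member two bonds form, C1-C6 and O7-C4. C6 is the inner alkyne carbon, the one attached to the methylene, and C4 is the terminal carbon, which keeps its hydrogen. C1-S5 drops to a single bond. C6-C4, triple in the alkyne, is drawn double in the product. The product is a five-membered ring of C1, S5, O7, C4 and C6.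

At the transition state of each member, the reacting atoms form a ring of five atoms. Ring size therefore gives no way of dividing the series, and neither do the atoms that take up the new bonds, which are the same throughout. The variation lies outside the ring, on the methylene attached to C6.

How, then, can the members be grouped as drawn? Three carry fluorine and one carries none. In the fluoro member a single fluorine sits directly on the methylene. In the difluoromethyl and trifluoromethyl members the fluorines sit one carbon beyond the methylene, two on that carbon in the first case and three in the second. The oxazol-2-yl member has a five-membered ring on its methylene, attached through the ring carbon that lies between the ring oxygen and the ring nitrogen.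

The drawings leave several things open. How high is each barrier? Does any other quantity change with it from member to member? Do the new bonds look any different at the saddle point?

A height needs a named zero and a named method. Unless the sentence names something else, read every energy as electronic energy at ωB97M-V/def2-TZVP on geometries from B3LYP-D3(BJ)/def2-SVP in the gas phase and every barrier as measured from the separated molecules.

How high, then, are the barriers? For the four alkynes with this one partner, in rising order of the barrier in electronic energy above the separated molecules at ωB97M-V/def2-TZVP//B3LYP-D3(BJ)/def2-SVP in the gas phase: the fluoro member, 24.1 kcal/mol, and the oxazol-2-yl member, 24.1 kcal/mol, about the same; the trifluoromethyl member, 25.3 kcal/mol, and the difluoromethyl member, 25.6 kcal/mol, about the same. How wide is the whole spread? The four barriers span a range of 1.5 kcal/mol between the lowest and the highest value of the barrier in electronic energy above the separated molecules at ωB97M-V/def2-TZVP//B3LYP-D3(BJ)/def2-SVP in the gas phase in the series. A careful reader also asks what the energies of the optimised geometries give on their own, and there the barriers span a range of 2.4 kcal/mol between the lowest and the highest value of the barrier in electronic energy above the separated molecules at B3LYP-D3(BJ)/def2-SVP in the gas phase in the series.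

A spread alone names no companion, and each candidate has to be examined separately. Now the reaction energies. What has to be known is where each ring product lies relative to its two starting molecules. In the calculation, in rising order of the reaction energy in electronic energy between the separate, relaxed molecules of the two sides at ωB97M-V/def2-TZVP//B3LYP-D3(BJ)/def2-SVP in the gas phase: the fluoro member, -51.0 kcal/mol; the oxazol-2-yl member, -49.6 kcal/mol; the trifluoromethyl member, -47.3 kcal/mol, and the difluoromethyl member, -47.2 kcal/mol, about the same. Does the reaction energy go along with the barrier here? Among the four members, in every pair that differs in both, the lower barrier in electronic energy above the separated molecules at ωB97M-V/def2-TZVP//B3LYP-D3(BJ)/def2-SVP in the gas phase goes with the lower reaction energy between the separate, relaxed molecules of the two sides.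

The next thing to examine is the saddle point itself. Bond orders are Wiberg bond orders in the IAO basis, at B3LYP-D3(BJ)/def2-SVP.

Where on the path does the saddle point lie? The transition state is early in all four members. Does one of the two new bonds run in front of the other? In the calculation, C1-C6 has covered 30% of the way to its product bond order at the transition state of the fluoro member, and O7-C4 has covered 32% of the way to its product bond order. O7-C4 and C1-C6 are about equally far along at the transition state of the fluoro member.

One fluorine-bearing case leaves the member without fluorine still to be examined. Here, C1-C6 has covered 31% of the way to its product bond order at the transition state of the oxazol-2-yl member, and O7-C4 has covered 30% of the way to its product bond order. At the transition state of the oxazol-2-yl member, C1-C6 and O7-C4 are about equally far along. Turning to the two remaining members, O7-C4 and C1-C6 are about equally far along at the transition state of the difluoromethyl member, and at the transition state of the trifluoromethyl member, O7-C4 and C1-C6 are about equally far along.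

Bond orders are one measure, and distances are another. What do the two forming bonds measure at the saddle point? The optimised structures show lengths of 2.35 Å for C1-C6 and 2.03 Å for O7-C4 at the transition state of the fluoro member, beside lengths of 2.32 Å for C1-C6 and 2.06 Å for O7-C4 at the transition state of the oxazol-2-yl member. The remaining two have lengths of 2.31 Å for C1-C6 and 2.04 Å for O7-C4 at the transition state of the difluoromethyl member and lengths of 2.32 Å for C1-C6 and 2.05 Å for O7-C4 at the transition state of the trifluoromethyl member.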